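`N#Cc1ccc([C@@H:1]2[CH:2]=[CH:7][CH2:3][C:8](=O)[O:4]2)cc1>>N#Cc1ccc(/[CH:1]=[CH:2]/[CH:7]=[CH2:3])cc1.O=[C:8]=[O:4]` is the 4-cyanophenyl member and `COC(=O)c1ccc([C@H:1]2[CH:2]=[CH:7][CH2:3][C:8](=O)[O:4]2)cc1>>COC(=O)c1ccc(/[CH:1]=[CH:2]/[CH:7]=[CH2:3])cc1.O=[C:8]=[O:4]` the 4-(methoxycarbonyl)phenyl member. The two reactions drawn here belong to one class: read from left to right, each is a retro-hetero-Diels-Alder loss of carbon dioxide from a 3,6-dihydro-2-pyranone to a diene.

The single change between the two structures is the para substituent on the aryl ring at C1: a cyano group in the 4-cyanophenyl member, a methoxycarbonyl group in the 4-(methoxycarbonyl)phenyl member. Each reactant is a lactone with a six-membered ring. Its ring atoms run in the order C1, C2, C7, C3, C8, O4. C1 carries one hydrogen and the aryl ring, C2 and C7 are joined by a double bond, C3 is a methylene carbon, and C8 is the carbonyl carbon, bonded to O4 and to an exocyclic oxygen. In both reactions, C3-C8 and C1-O4 break. Between atoms that stay bonded, C2-C1 rises to a double bond, C3-C7 rises to a double bond, O4-C8 rises to a double bond, and C7-C2 drops to a single bond. The aryl ring is attached directly to C1, and the varied group stands on the ring carbon para to that attachment, further off and bonded to no reacting atom. The products are carbon dioxide, made up of C8, O4 and the exocyclic oxygen, and a diene with the chain C1, C2, C7, C3, drawn trans at C2-C1, with the aryl ring on C1 and a methylene end at C3.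

Two barriers that lie 1.0 kcal/mol or less apart count as too close to call; a barrier means, for both members, the height above the reactant at its lowest located minimum; all barriers here are electronic energies in the gas phase; the geometries come from B3LYP-D3(BJ)/def2-SVP for both levels. The 4-cyanophenyl member comes to a barrier of 32.3 kcal/mol at B3LYP/def2-SVP, the 4-(methoxycarbonyl)phenyl member to one of 30.8 kcal/mol; between the two lies a gap of 1.5 kcal/mol, the 4-(methoxycarbonyl)phenyl member being the lower. At B3LYP-D3(BJ)/def2-SVP, the 4-cyanophenyl member has a barrier of 32.2 kcal/mol and the 4-(methoxycarbonyl)phenyl member one of 31.4 kcal/mol: 0.8 kcal/mol apart, and so too close to call. The barriers move by -0.1 kcal/mol for the 4-cyanophenyl member and by +0.6 kcal/mol for the 4-(methoxycarbonyl)phenyl member between B3LYP/def2-SVP and B3LYP-D3(BJ)/def2-SVP; the 4-(methoxycarbonyl)phenyl member's barrier less the 4-cyanophenyl member's makes a gap of -1.5 kcal/mol before the change and of -0.8 kcal/mol after, a move of 0.7 kcal/mol. Over 387 counted pairs, made of 306 reactions of this class, the same change of level moves a barrier by 0.9 kcal/mol in the median and a pair's gap by 0.4 kcal/mol, sizes without sign; eight of ten gaps move by 1.0 kcal/mol or less; of the 253 pairs whose gap is called at B3LYP/def2-SVP, the order at B3LYP-D3(BJ)/def2-SVP is the same in 236, the reverse in none and too close to call in 17; this pair is one of those counted. As for a further pair of this class, take the gap at B3LYP/def2-SVP as the estimate of the gap at B3LYP-D3(BJ)/def2-SVP, usually to within 1.0 kcal/mol; a single barrier is another matter: its median move, 0.9 kcal/mol, is at least twice the gap's, 0.4 kcal/mol; none of these numbers says how accurate either level is. Worked on this pair: a move of 0.7 kcal/mol, within the allowance of 1.0 kcal/mol; and the order that is called at B3LYP/def2-SVP cannot be called at B3LYP-D3(BJ)/def2-SVP.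

How often such an estimate holds was counted on some computed cases of the class; for further cases it may hold less often.

B3LYP-D3(BJ)/def2-SVP puts the barriers too low: on the same geometries ωB97M-V/def2-TZVP gives 39.5 kcal/mol for the 4-cyanophenyl member and 38.7 kcal/mol for the 4-(methoxycarbonyl)phenyl member.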